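`CC[C@:6]1(F)[CH:4]=[CH:7][C:5]1=O>>CC/[C:6](F)=[CH:4]\[CH:7]=[C:5]=O`

`O=[C:5]1[CH:7]=[CH:4][C@:6]1(F)c1ccncc1>>O=[C:5]=[CH:7]/[CH:4]=[C:6](/F)c1ccncc1`

The pair shown is made of two reactions of a single class: from left to right as drawn, an electrocyclic ring opening of a cyclobutenone to a vinylketene each time.

Both the ethyl member and the 4-pyridyl member share one reacting frame: four carbons, C5, C7, C4 and C6, with an oxygen on C5 and a fluorine on C6. On the left-hand side of each reaction these four atoms form a closed four-membered ring, a cyclobutenone, in which C5 is the carbonyl carbon, C7 and C4 are joined by the ring's double bond, and C6 is a saturated carbon bonded to C5 and C4. On the right-hand side of each stands an open chain, a vinylketene, running from the oxygen through C5, C7 and C4 to C6. The C5-C6 bond breaks, and the ring is gone. C5-C7 rises to a double bond, so C5 carries two double bonds, one to oxygen and one to C7. C4-C6 rises to a double bond as well, and C7-C4 drops to a single bond. The changed group stands on C6 on both sides, directly on an atom whose bonds change: an ethyl group in the ethyl member, attached through its methylene carbon, and a 4-pyridyl group in the 4-pyridyl member, a six-membered ring with one nitrogen, attached through the ring carbon opposite that nitrogen.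

Right-hand side less left-hand side, taken between the reactant and the product, each at its lowest located minimum: that is either member's reaction energy; reaction energies are ranked with their signs, the more negative being the lower, and not ranked at 1.0 kcal/mol or less apart; the structures of reactants and products were optimised once, at B3LYP-D3(BJ)/def2-SVP, and both levels use them; only the level changes; the reaction energies stay electronic and in the gas phase. The reaction energies at B3LYP/def2-SVP are -7.6 kcal/mol (the ethyl member) and -10.3 kcal/mol (the 4-pyridyl member): the 4-pyridyl member is lower in reaction energy by 2.7 kcal/mol. At B3LYP-D3(BJ)/def2-SVP the reaction energy of the ethyl member is -6.8 kcal/mol and that of the 4-pyridyl member -9.7 kcal/mol, so that the 4-pyridyl member lies 2.9 kcal/mol lower. The 4-pyridyl member's reaction energy less the ethyl member's equals the energy of an exchange on paper, in which the 4-pyridyl member's reaction runs forwards and the ethyl member's backwards. The shifts from B3LYP/def2-SVP to B3LYP-D3(BJ)/def2-SVP are +0.8 kcal/mol (the ethyl member) and +0.6 kcal/mol (the 4-pyridyl member): the difference goes from -2.7 kcal/mol to -2.9 kcal/mol, a change of 0.2 kcal/mol. Within the class (350 counted pairs from 307 reactions), the median shift of a reaction energy is 0.6 kcal/mol in size, the median change of a difference 0.4 kcal/mol; eight in ten differences change by 0.8 kcal/mol or less; for the 253 pairs that can be ranked at B3LYP/def2-SVP, the ranking at B3LYP-D3(BJ)/def2-SVP is the same in 238, reversed in none and too close to call in 15; that count includes this pair. For one more pair from the class, the difference at B3LYP-D3(BJ)/def2-SVP can be put equal to the one at B3LYP/def2-SVP, a rule that is off by 0.8 kcal/mol or less eight times out of ten; of the 253 ranked pairs the ranking survives in 238; for a single reaction energy the median shift is 0.6 kcal/mol, above the difference's 0.4 kcal/mol yet under two times that; the accuracy of either level is not what these counts test. The rule, applied to this pair, misses by 0.2 kcal/mol, within the 0.8 kcal/mol allowed; the ranking is the same both times: the 4-pyridyl member lies lower at B3LYP/def2-SVP and at B3LYP-D3(BJ)/def2-SVP.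

How often such an estimate holds was counted on some computed cases of the class; for further cases it may hold less often.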